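Notes to self on the cycloaddition of the diene `C/C=C/C=C/Cl` with the alkene `C=CC(=O)NC`. Start with what sits where, using the labelled drawings `C/[CH:1]=[CH:3]/[CH:4]=[CH:8]/Cl` and `CNC(=O)[CH:9]=[CH2:6]`. The diene carbons run C1, C3, C4, C8. C1 carries a methyl group, and C8 carries the chlorine. On the alkene, C6 is the unsubstituted methylene end, and C9 bears the N-methyl amide group through its carbonyl carbon.

The product is `CNC(=O)[C@@H:9]1[CH2:6][C@@H:1](C)[CH:3]=[CH:4][C@H:8]1Cl`, a cyclohexene. Reading reactants against product: C1-C6 forms and C8-C9 forms. C1-C3, C4-C8 and C6-C9 each drop to a single bond. C3-C4 rises to a double bond. So the methyl end of the diene joins the methylene end of the alkene, and the chlorine-bearing carbon ends up next to the amide-bearing carbon. At the saddle point the reacting atoms make a ring of six atoms, the diene is s-cis and the approach is exo.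

The saddle point and the minima on both sides were optimised at B3LYP-D3(BJ)/def2-SVP; every other level here is a single point on those structures. Open questions: how high is the barrier at each level, what does each level give for the reaction energy, and how far does each barrier stand from the one at the geometry's own level?

Convention before any energy: what follows is electronic energy at B3LYP-D3(BJ)/def2-SVP in the gas phase wherever nothing else is named, with each barrier counted from the separated molecules.

Barriers, one level after another: with the saddle point and the minima on both sides kept as optimised at B3LYP-D3(BJ)/def2-SVP, the barrier in electronic energy above the separated molecules in the gas phase comes to 8.5 kcal/mol at B3LYP-D3(BJ)/def2-SVP, 9.0 kcal/mol at B3LYP-D3(BJ)/6-31G(d), 14.9 kcal/mol at M06-2X/def2-TZVP and 13.2 kcal/mol at ωB97X-D/def2-SVP.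

Now the reaction energies. The geometry's own level gives a reaction energy in electronic energy between the separate, relaxed molecules of the two sides at B3LYP-D3(BJ)/def2-SVP in the gas phase that comes to -45.1 kcal/mol. With the other basis set on the same functional there is a reaction energy in electronic energy between the separate, relaxed molecules of the two sides at B3LYP-D3(BJ)/6-31G(d)//B3LYP-D3(BJ)/def2-SVP in the gas phase that comes to -45.4 kcal/mol. Next comes a reaction energy in electronic energy between the separate, relaxed molecules of the two sides at M06-2X/def2-TZVP//B3LYP-D3(BJ)/def2-SVP in the gas phase that comes to -44.0 kcal/mol. The remaining level yields a reaction energy in electronic energy between the separate, relaxed molecules of the two sides at ωB97X-D/def2-SVP//B3LYP-D3(BJ)/def2-SVP in the gas phase that comes to -52.2 kcal/mol.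

Then the shifts of the barrier, same order of levels. Set against B3LYP-D3(BJ)/def2-SVP, B3LYP-D3(BJ)/6-31G(d)//B3LYP-D3(BJ)/def2-SVP moves the barrier, counted from the separated molecules, by 0.5 kcal/mol, which counts as about the same, both in electronic energy in the gas phase. Set against B3LYP-D3(BJ)/def2-SVP, M06-2X/def2-TZVP//B3LYP-D3(BJ)/def2-SVP raises the barrier, counted from the separated molecules, by 6.3 kcal/mol, both in electronic energy in the gas phase. Set against B3LYP-D3(BJ)/def2-SVP, ωB97X-D/def2-SVP//B3LYP-D3(BJ)/def2-SVP raises the barrier, counted from the separated molecules, by 4.7 kcal/mol, both in electronic energy in the gas phase.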